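`CC1(C[Si](C)(C)C)C[C:9](=[O+:7][O-:5])C1`

Which bonds change in this step, and what can I carry from it to a further step of its kind?

Start with the drawing, where two ring methylene groups flank the reacting carbon C9: `CC1(C[Si](C)(C)C)C[C:9](=[O+:7][O-:5])C1>>C[Si](C)(C)C[C@]1(C)C[C@@:9]2(C1)[O:7][O:5]2`. As drawn, from left to right, this step is a closure of a carbonyl oxide to a dioxirane.

The reactant is built on a four-membered carbon ring. C9 is one ring member, and it bears no hydrogen. Its two methylene neighbours link it to the remaining ring carbon, which carries a methyl group and a trimethylsilylmethyl group, a methylene bonded to a silicon with three methyl groups. Outside the ring, C9 is double-bonded to O7, which bears a formal positive charge. O5 is bonded to O7 alone and bears a formal negative charge.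

The product is a neutral spiro dioxirane. Its three-membered ring consists of two oxygens and one carbon, and it shares that carbon with the four-membered ring. C9 is the shared carbon, now bonded to both O5 and O7. The new bond is C9-O5. C9-O7 drops to a single bond. No bond breaks as drawn, and the formal charges on O5 and O7 are gone.

Each reaction energy is taken between the reactant and the product, each at its lowest located minimum; electronic energies in the gas phase are used throughout; both levels are run on one set of geometries, from B3LYP-D3(BJ)/def2-SVP. For this step the calculation gives a reaction energy of -21.3 kcal/mol at B3LYP-D3(BJ)/def2-SVP and of -18.7 kcal/mol at B3LYP-D3(BJ)/def2-TZVP: the reaction energy shifts by +2.6 kcal/mol. Over 32 counted steps of this class, the shift has a median of +2.0 kcal/mol, eight of ten from +1.1 kcal/mol to +2.6 kcal/mol; this step, one of those counted, lies at the upper end of that span. For a further step of this class, add 2.0 kcal/mol to the value at B3LYP-D3(BJ)/def2-SVP, and the result estimates that step's reaction energy at B3LYP-D3(BJ)/def2-TZVP; 0.9 kcal/mol is the margin, as far as that span reaches from the median; that margin is on the change of level alone. Applied to this step, the rule turns -21.3 kcal/mol into -19.3 kcal/mol (plus 2.0 kcal/mol), against -18.7 kcal/mol at B3LYP-D3(BJ)/def2-TZVP, 0.6 kcal/mol away, inside the margin; if the 2.0 kcal/mol is left out, the gap comes to 2.6 kcal/mol.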